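All the bonds we have to make and break are in this drawing: `C(=O)([C@H]1NC([C@]([NH2+:5]CCC)(OCC(F)(F)F)[O-:9])=C/C(C1)=C/C=[N+]1\[C@@H](CCC1)C([O-])=O)O.c1c[c:6](=[O:2])[nH:8]cc1>>[O-]C([C@H]1/[N+](=C\C=C2\C=C([C@@]([OH:9])(OCC(F)(F)F)[NH:5]CCC)N[C@H](C(O)=O)C2)CCC1)=O.[OH:2][c:6]1cccc[n:8]1`. Let us read them off the board. Two bonds form, O9-H8 and H5-O2. Two bonds break, N5-H5 and N8-H8. The change drawn is a proton relay via 2-pyridone which converts a zwitterionic tetrahedral adduct into the neutral form.

What sits on the reacting atoms? On the left, N5 carries a formal positive charge, the propyl group, H5 and one further hydrogen, and it is bonded to a tetrahedral carbon. That carbon also bears O9, with its formal negative charge, the trifluoroethoxy group and a ring carbon. So N5 and O9 stand on one shared carbon. The pyridone brings N8, which carries H8, and C6, which carries O2. N8 and O2 are both attached to C6, so one small molecule offers both a hydrogen and a place to receive one. O2-C6, a double bond on the left, falls to a single bond on the right. In the product, N5 and O9 carry no formal charge, and O2 bears the former H5.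

Three questions go on the board. How far has each hydrogen shifted at the transition state? Does each hydrogen sit closer to its old partner or to its new one? And how high is the barrier for this exchange?

We need a scale for the lengths. For the bonds that have to break, the computation gives N5-H5 of length 1.05 Å in the path's first minimum and N8-H8 at 1.05 Å in the path's first minimum. For the new bonds, we write down O9-H8 at 1.00 Å at the end of the path and H5-O2 at 1.00 Å in the path's last minimum.

Now the saddle point. Which of the two forming bonds is the tighter? H5-O2 in the transition state, 1.44 Å, is longer than O9-H8, 1.13 Å. Which of the two breaking bonds has stretched further? N8-H8 at the saddle point, 1.38 Å, is longer than N5-H5, 1.12 Å.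

Lengths are one measure, and we want a second. A note for the board: bond orders are of Wiberg's kind, taken from GFN2-xTB. Around H8 we have an O9-H8 bond order of 0.54 in the transition state and an N8-H8 bond order of 0.33. Around H5 we have an N5-H5 bond order of 0.66 and an H5-O2 bond order of 0.22. And what of O2-C6, drawn double in the pyridone and single in the product? The optimised structure shows an O2-C6 bond order of 1.36 in the transition structure.

That leaves the energy. For this part, the measure is gas-phase electronic energy, from the starting minimum, if nothing else is said; at the reactant end the molecules lie together as one complex. The source of energies and structures is OrbMol v2, a neural network potential. How high is the step? The calculation returns a 6.0 kcal/mol barrier. And where does the step finish? Its balance is a reaction energy of -0.3 kcal/mol, from start to end of the path, where the products stay together as one complex. One starting conformer underlies the barrier. The potential mimics ωB97M-V with def2-TZVPD. To match DFT on similar steps, the energy of the saddle point was lowered by three tenths of a kcal/mol.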